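I start with the drawing: `CO/[CH:1]=[CH:5]/[CH:3]=[CH2:4].O=[N+]([O-])[C:8]1=[CH:7]CCC1>>CO[C@@H:1]1[CH:5]=[CH:3][CH2:4][C@:8]2([N+](=O)[O-])CCC[C@H:7]12`. A methoxy group sits on C1, at one end of the four-carbon chain C1, C5, C3, C4. The other end, C4, is a bare methylene end. C5 and C3, the two inner atoms, carry only hydrogen. The second molecule is a five-membered ring. A nitro group sits on C8, and its neighbour C7 carries one hydrogen.

Now I count the changes. C4-C8 forms. C1-C7 forms. C5-C1 drops to a single bond, and so does C4-C3. C8-C7 drops to a single bond too. C3-C5 rises to a double bond. The product holds a new six-membered ring of C1, C5, C3, C4, C8 and C7, and it shares C7 and C8 with the old five-membered ring. The methoxy group stays on C1 and the nitro group stays on C8.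

The step drawn here, read from left to right, is a Diels-Alder reaction. The ring that holds the reacting double bond sits under the diene's two inner atoms, and the group on that ring's reacting carbon points away from them.

At the saddle point the reacting atoms form a ring of six atoms. The saddle point and the minima on both sides were optimised at B3LYP-D3(BJ)/def2-SVP. Every other level is a single point on those structures. So I have three questions. How high is the barrier where the geometry was found? What do the other two levels give on the same structures? How far does each stand from the number I begin with?

For the energies, unless something else is named, barriers are counted from the separated molecules and given in electronic energy, in the gas phase, at B3LYP-D3(BJ)/def2-SVP.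

I take the geometry's own number and commit to it: the calculation gives a barrier of 10.0 kcal/mol above the separated molecules, in electronic energy at B3LYP-D3(BJ)/def2-SVP in the gas phase. I move to the second name on my list, and the same structures carry a barrier of 8.8 kcal/mol above the separated molecules, in electronic energy at PBE0-D3(BJ)/def2-SVP//B3LYP-D3(BJ)/def2-SVP in the gas phase. The third name brings a new basis set as well, and there I find a barrier of 19.1 kcal/mol above the separated molecules, in electronic energy at ωB97X-D/def2-TZVP//B3LYP-D3(BJ)/def2-SVP in the gas phase.

Now the two ends of the step, in the same order. I begin with a reaction energy that comes to -40.4 kcal/mol between the separate, relaxed molecules of the two sides, in electronic energy at B3LYP-D3(BJ)/def2-SVP in the gas phase. Next I write down a reaction energy that comes to -49.4 kcal/mol between the separate, relaxed molecules of the two sides, in electronic energy at PBE0-D3(BJ)/def2-SVP//B3LYP-D3(BJ)/def2-SVP in the gas phase. The third entry is a reaction energy that comes to -40.2 kcal/mol between the separate, relaxed molecules of the two sides, in electronic energy at ωB97X-D/def2-TZVP//B3LYP-D3(BJ)/def2-SVP in the gas phase.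

That leaves my last question, and I put each barrier beside the geometry's own. Going from B3LYP-D3(BJ)/def2-SVP to PBE0-D3(BJ)/def2-SVP//B3LYP-D3(BJ)/def2-SVP, in electronic energy in the gas phase, lowers the barrier, counted from the separated molecules, by 1.2 kcal/mol. Going from B3LYP-D3(BJ)/def2-SVP to ωB97X-D/def2-TZVP//B3LYP-D3(BJ)/def2-SVP, in electronic energy in the gas phase, raises the barrier, counted from the separated molecules, by 9.1 kcal/mol.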